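In `COC(OC)[CH2:8][OH:7].C[C:4](CF)=[O:9]>>COC(OC)[CH:8]=[O:7].C[C@@H:4](CF)[OH:9]`, C8 carries O7 and H8, O7 carries H7, and the carbon next to C8 bears two methoxy groups. C4 carries a methyl group and a fluoromethyl group and is double-bonded to O9. As drawn, from left to right, this step is an uncatalysed transfer of two hydrogens from an alcohol to a carbonyl group. C8-H8 and O7-H7 break, while H8-C4 and H7-O9 form. C8-O7 rises to a double bond, and C4-O9 drops to a single bond.

From the structures, a transfer with no metal or acid to polarise the carbonyl should be costly. The forecaster expected H8 to leave C8 as a hydride from a carbon only weakly activated toward that loss. It reasoned that the transition state would carry charge separation. The fluoromethyl group on C4 should help somewhat by making the carbonyl more electrophilic. The forecaster mistakenly thought that the two alkoxy groups next to C8 should assist the departure of the hydride, but from the adjacent saturated carbon they withdraw electrons inductively, which tends to hinder it. The forecaster judged that the barrier would stay in the range typical of neutral hydride-proton transfers. For the energy of the whole step, the forecaster reasoned that oxidising a primary alcohol while reducing a ketone would normally be slightly uphill because a ketone should be more stabilised relative to its alcohol than an aldehyde. It reasoned that the fluorine beside the ketone carbonyl would favour its reduction. The new aldehyde was thought to be a less stabilised carbonyl. The forecaster concluded that these effects would roughly offset and leave the step endothermic.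

The setting, unless another is named: electronic energy, ωB97M-V/def2-TZVP//B3LYP-D3(BJ)/def2-SVP, the gas phase, with a barrier measured from the separated molecules. Counted that way, the calculation gives a 31.5 kcal/mol barrier in electronic energy above the separated molecules at ωB97M-V/def2-TZVP//B3LYP-D3(BJ)/def2-SVP in the gas phase. For the height of the saddle point, the blind forecast of 42.0 kcal/mol for the barrier in electronic energy above the separated molecules at ωB97M-V/def2-TZVP//B3LYP-D3(BJ)/def2-SVP in the gas phase turned out 10.5 kcal/mol too high.

Two partners offer a second zero, the complex that they form. From that minimum at the reactant end of the path, the saddle point has a 36.8 kcal/mol barrier in electronic energy above the complex of the two partners at ωB97M-V/def2-TZVP//B3LYP-D3(BJ)/def2-SVP in the gas phase. Counted from the complex of the two partners the barrier in electronic energy at B3LYP-D3(BJ)/def2-SVP in the gas phase is 9.5 kcal/mol higher than counted from the separated molecules. One caution: in a basis of this size each partner borrows the other's basis functions once the two are close, which lowers the complex and the transition state by a few kcal/mol against the separated molecules (basis-set superposition).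

The next question concerns the method, with the structures held fixed. On the geometries optimised at B3LYP-D3(BJ)/def2-SVP, the saddle point's and those of the minima on both sides, the barrier in electronic energy above the separated molecules in the gas phase comes to 21.2 kcal/mol at B3LYP-D3(BJ)/def2-SVP, 31.1 kcal/mol at B3LYP/6-31G(d), 25.3 kcal/mol at ωB97X-D/def2-SVP, 30.8 kcal/mol at ωB97X-D/def2-TZVP and 31.5 kcal/mol at ωB97M-V/def2-TZVP. Each entry can also be set against the level of the geometry. With B3LYP-D3(BJ)/def2-SVP as the reference, B3LYP/6-31G(d)//B3LYP-D3(BJ)/def2-SVP gives a barrier, counted from the separated molecules, that is 9.9 kcal/mol higher, in electronic energy in the gas phase. In the same comparison, with B3LYP-D3(BJ)/def2-SVP as the reference, ωB97X-D/def2-SVP//B3LYP-D3(BJ)/def2-SVP gives a barrier, counted from the separated molecules, that is 4.1 kcal/mol higher, in electronic energy in the gas phase. Third in the series, with B3LYP-D3(BJ)/def2-SVP as the reference, ωB97X-D/def2-TZVP//B3LYP-D3(BJ)/def2-SVP gives a barrier, counted from the separated molecules, that is 9.6 kcal/mol higher, in electronic energy in the gas phase.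

What remains is where the step leads. The step has a reaction energy that comes to 6.0 kcal/mol in electronic energy between the separate, relaxed molecules of the two sides at ωB97M-V/def2-TZVP//B3LYP-D3(BJ)/def2-SVP in the gas phase. The path has a reaction energy that comes to 5.7 kcal/mol in electronic energy between the minima at the two ends of the path at ωB97M-V/def2-TZVP//B3LYP-D3(BJ)/def2-SVP in the gas phase. The path also has a reaction energy that comes to 6.0 kcal/mol in electronic energy between the minima at the two ends of the path at B3LYP-D3(BJ)/def2-SVP in the gas phase. The blind forecast of 3.0 kcal/mol for the reaction energy in electronic energy between the separate, relaxed molecules of the two sides at ωB97M-V/def2-TZVP//B3LYP-D3(BJ)/def2-SVP in the gas phase turned out 3.0 kcal/mol too low.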